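I take the drawing as it stands: `FC(F)[CH2:7][OH:8].Fc1cccc([CH:3]=[O:4])c1>>FC(F)[CH:7]=[O:8].Fc1cccc([CH2:3][OH:4])c1`. C7 carries the difluoromethyl group, H7, a further hydrogen and O8, and O8 carries H8. Two fluorines therefore stand one carbon away from C7. C3 carries a hydrogen and the benzene ring, and it is doubly bonded to O4. The ring has a fluorine of its own, with one ring carbon between the fluorine-bearing carbon and the carbon that holds C3.

Now I compare the two sides. H7 leaves C7 and ends on C3. H8 leaves O8 and ends on O4. So H7-C7 breaks and H7-C3 forms. O8-H8 breaks and H8-O4 forms. C7-O8 rises to a double bond, and C3-O4 drops to a single bond. Two bonds form and two break.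

As drawn, from left to right, this step is an uncatalysed transfer of two hydrogens from an alcohol to a carbonyl group.

How high is the saddle point between these two ends? From which zero do I count it? How far does the number move with the level, and how far with the medium? Where does the step end? I take these in turn.

I need a convention now. Energies are given in electronic energy at ωB97M-V/def2-TZVP//B3LYP-D3(BJ)/def2-SVP in the gas phase and a barrier is counted from the separated molecules, unless something else is named. The calculation assigns the saddle point a barrier of 34.2 kcal/mol at ωB97M-V/def2-TZVP//B3LYP-D3(BJ)/def2-SVP in the gas phase, in electronic energy, above the separated molecules.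

That zero is one of two. The two partners also form a complex, and I can count from there. How far apart do the two zeros lie? Counted from the complex of the two partners the barrier in electronic energy at B3LYP-D3(BJ)/def2-SVP in the gas phase is 10.5 kcal/mol higher than counted from the separated molecules. The depth of the complex is no sharp number here: in a double-zeta basis close partners borrow each other's basis functions, and that lowers both the complex and the transition state by a few kcal/mol against the separated molecules.

The same saddle point also has a barrier of 40.0 kcal/mol at ωB97M-V/def2-TZVP//B3LYP-D3(BJ)/def2-SVP in the gas phase, in electronic energy, above the complex of the two partners.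

Next I hold the geometries fixed and change only the level used for the energy. What does each level give? The barrier in electronic energy above the separated molecules in the gas phase, always with the saddle point and the minima on both sides as optimised at B3LYP-D3(BJ)/def2-SVP, comes to 25.5 kcal/mol at B3LYP-D3(BJ)/def2-SVP, 33.7 kcal/mol at B3LYP/6-31G(d), 34.0 kcal/mol at M06-2X/6-311+G(d,p), 33.5 kcal/mol at ωB97X-D/6-311+G(d,p) and 34.2 kcal/mol at ωB97M-V/def2-TZVP.

I now set three of these against the geometry's own level, one pair at a time. For the first pair, from B3LYP-D3(BJ)/def2-SVP to B3LYP/6-31G(d)//B3LYP-D3(BJ)/def2-SVP the barrier, counted from the separated molecules, rises by 8.2 kcal/mol; both barriers are in electronic energy in the gas phase. For the second, from B3LYP-D3(BJ)/def2-SVP to M06-2X/6-311+G(d,p)//B3LYP-D3(BJ)/def2-SVP the barrier, counted from the separated molecules, rises by 8.5 kcal/mol; both barriers are in electronic energy in the gas phase. For the third, from B3LYP-D3(BJ)/def2-SVP to ωB97X-D/6-311+G(d,p)//B3LYP-D3(BJ)/def2-SVP the barrier, counted from the separated molecules, rises by 8.0 kcal/mol; both barriers are in electronic energy in the gas phase.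

The medium comes last, with four continuum treatments to go through. In the first, the barrier, counted from the separated molecules, rises by 2.2 kcal/mol on the way from the gas phase into a conductor-like polarizable continuum model of acetonitrile, at B3LYP-D3(BJ)/def2-SVP, in electronic energy. In the second, the barrier, counted from the separated molecules, rises by 1.1 kcal/mol on the way from the gas phase into the SMD (solvation model based on density) continuum model of acetonitrile, at B3LYP-D3(BJ)/def2-SVP, in electronic energy. In the third, the barrier, counted from the separated molecules, rises by 1.3 kcal/mol on the way from the gas phase into a conductor-like polarizable continuum model of toluene, at B3LYP-D3(BJ)/def2-SVP, in electronic energy. In the fourth, the barrier, counted from the separated molecules, moves by 0.7 kcal/mol on the way from the gas phase into the SMD (solvation model based on density) continuum model of toluene, at B3LYP-D3(BJ)/def2-SVP, in electronic energy: the two values count as about the same.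

Where does the step lead? The path ends with a 10.8 kcal/mol reaction energy at ωB97M-V/def2-TZVP//B3LYP-D3(BJ)/def2-SVP in the gas phase, in electronic energy, between the minima at the two ends of the path. It also shows a 12.4 kcal/mol reaction energy at B3LYP-D3(BJ)/def2-SVP in the gas phase, in electronic energy, between the minima at the two ends of the path.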